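When a carbonyl group is taken into a ring by two new bonds, which of the two has come further at the transition state? The step in question is `[CH:2]#[N+:4][CH2-:1].CO[C@H](C)[CH:7]=[O:3]>>CO[C@H](C)[C@@H:7]1[CH:2]=[N:4][CH2:1][O:3]1`. As drawn, from left to right, this step is a 1,3-dipolar cycloaddition of a nitrile ylide to a carbonyl group. Partner A is `[CH:2]#[N+:4][CH2-:1]`, which bears C1, C2 and N4, and partner B is `CO[C@H](C)[CH:7]=[O:3]`, which bears O3 and C7. In partner A, N4 links C2, which bears one hydrogen, to the methylene end C1. In partner B, C7 is the carbonyl carbon, and its neighbour is a stereocentre bearing a methoxy group and a methyl group. C2-C7 forms and C1-O3 forms, while C7-O3 drops to a single bond and C2-N4 drops from a triple to a double bond. The product is a five-membered ring with one oxygen and one nitrogen in it.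

How long are the two new bonds at the saddle point? The optimised structure has lengths of 2.09 Å for C2-C7 and 2.57 Å for C1-O3 at the transition state. These compare with C2-C7 measuring 1.51 Å at the product end of the path and C1-O3 measuring 1.43 Å. Bond orders are Wiberg bond orders in the IAO basis and charges are IAO charges, at B3LYP-D3(BJ)/def2-SVP. How far has each bond then come? The bond order of C2-C7 at the transition state, 0.37, is larger than that of C1-O3, 0.14. Expressed as progress, C2-C7 stands at 37% of its change in bond order at the transition state and C1-O3 stands at 14% of its change in bond order. At the transition state, C2-C7 is further along than C1-O3. The two forming bonds have made 26% of their change in bond order on average at the transition state, and the transition state is early.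

How high is this saddle point? For the energies, barriers are counted from the separated molecules; unless something else is named they are given in electronic energy, in the gas phase, at M06-2X/def2-TZVP//B3LYP-D3(BJ)/def2-SVP. The calculation gives a barrier in electronic energy above the separated molecules at M06-2X/def2-TZVP//B3LYP-D3(BJ)/def2-SVP in the gas phase that comes to -0.4 kcal/mol. Beside it stands a barrier in electronic energy above the complex of the two partners at M06-2X/def2-TZVP//B3LYP-D3(BJ)/def2-SVP in the gas phase that comes to 4.2 kcal/mol. The minus sign means that the saddle point lies below the separated molecules, which first bind to a complex 4.6 kcal/mol below them.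

Which partner gives electrons as the bonds form? The gap from the HOMO of partner B to the LUMO of partner A at B3LYP-D3(BJ)/def2-SVP, 6.6 eV, is larger than the gap from the HOMO of partner A to the LUMO of partner B at B3LYP-D3(BJ)/def2-SVP, 4.8 eV. The charges of the atoms at the new bonds speak to the same question. C2 carries a charge of -0.23 e on C2 at the reactant end of the path and then a charge of -0.07 e on C2 at the transition state. O3 shows a charge of -0.39 e on O3 at the reactant end of the path beside a charge of -0.51 e on O3 at the transition state.

What does it cost to bend each partner into shape? The electronic distortion energy of partner A at B3LYP-D3(BJ)/def2-SVP in the gas phase, 7.7 kcal/mol, and that of partner B, 7.6 kcal/mol, are about the same. The two distorted partners then meet with an electronic interaction energy of -17.0 kcal/mol between the two distorted partners at the transition state at B3LYP-D3(BJ)/def2-SVP in the gas phase.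

Where does the step end? Its balance is a -62.0 kcal/mol reaction energy in electronic energy between the separate, relaxed molecules of the two sides at M06-2X/def2-TZVP//B3LYP-D3(BJ)/def2-SVP in the gas phase.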